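`C[C@]1(S(C)(=O)=O)C[C@H:2]2[CH:5]=[N:3][C@@H:4]1[N:6]=[N:9]2>>C[C@]1(S(C)(=O)=O)C[CH:2]=[CH:5][N:3]=[CH:4]1.[N:9]#[N:6]`

`CC(=O)[C@@]1(C)C[C@H:2]2[CH:5]=[N:3][C@@H:4]1[N:6]=[N:9]2>>CC(=O)[C@@]1(C)C[CH:2]=[CH:5][N:3]=[CH:4]1.[N:9]#[N:6]`

Taken from left to right as drawn, each of the two reactions is a retro-Diels-Alder loss of dinitrogen from the bridged adduct of an azine and an alkene or allene.

Both reactions start from one bridged bicyclic molecule and end in two molecules: a six-membered ring containing one nitrogen atom, and dinitrogen. The bridgeheads of the left-hand molecule are C2 and C4, linked by three two-atom bridges: C5 and N3, joined by a double bond; N9 and N6, joined by a double bond; and a methylene carbon with a quaternary carbon. C2-N9 and N6-C4 break, which frees N9 and N6 as dinitrogen, where N9-N6 rises to a triple bond. In the remaining ring, C2-C5 rises to a double bond, C4-N3 rises to a double bond, and N3-C5 drops to a single bond. That ring consists of C2, C5, N3 and C4 with the methylene and quaternary carbons. The changed group stands on the quaternary carbon: the methylsulfonyl member has a methylsulfonyl group there, bonded through sulfur, and the acetyl member an acetyl group, bonded through its carbonyl carbon. On each side that carbon is bonded to C4, placing the group next to an atom whose bonds change, and the methylene carbon separates it from C2.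

A reaction energy is, for both members, the difference between the separate, relaxed molecules of the two sides, left-hand side subtracted from right-hand side; two reaction energies within 1.0 kcal/mol of each other are too close to call; otherwise the more negative one is named as the lower; the reaction energies compared are electronic ones, from the single level B3LYP-D3(BJ)/def2-SVP; structures are not part of the comparison: reactants and products are the gas-phase ones in both media. The methylsulfonyl member's reaction energy in the gas phase amounts to -32.4 kcal/mol, the acetyl member's to -29.5 kcal/mol; the difference comes to 2.9 kcal/mol, and the lower value belongs to the methylsulfonyl member. In a conductor-like polarizable continuum model of toluene, -31.1 kcal/mol is computed as the reaction energy of the methylsulfonyl member, -28.4 kcal/mol as that of the acetyl member; the difference comes to 2.7 kcal/mol, and the lower value belongs to the methylsulfonyl member. The difference, the acetyl member's reaction energy less the methylsulfonyl member's, is what a formal exchange would cost or give: the acetyl member's reaction forwards together with the methylsulfonyl member's backwards. The step from the gas phase to the conductor-like model of toluene changes the reaction energy of the methylsulfonyl member by +1.3 kcal/mol and that of the acetyl member by +1.1 kcal/mol; that takes the difference from +2.9 kcal/mol to +2.7 kcal/mol: a change of 0.2 kcal/mol. The count for this class covers 416 pairs built from 385 reactions: the median shift of a reaction energy is 1.3 kcal/mol in size, the median change of a difference 0.2 kcal/mol; eight in ten differences change by 0.4 kcal/mol or less; a lower member is named in the gas phase in 191 pairs; in the conductor-like model of toluene that member stays lower in 179, gives way in none, and the call is too close in 12; this pair was itself counted for the class. Given a further pair from this class, the difference in the gas phase serves as the estimate in the conductor-like model of toluene, to within 0.4 kcal/mol eight times out of ten; in 179 of the 191 ranked pairs the lower member stays the same; for a single reaction energy the median shift is 1.3 kcal/mol: at least twice a difference's 0.2 kcal/mol; the 0.4 kcal/mol reflects how the differences scatter, not how accurate the continuum model is. Carried over unchanged, this pair's difference would be off by 0.2 kcal/mol, within the 0.4 kcal/mol allowed; and the methylsulfonyl member keeps the lower reaction energy from the gas phase to the conductor-like model of toluene.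

How often such an estimate holds was counted on some computed cases of the class; for further cases it may hold less often.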